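What stands around the reacting atoms? In the anion `FC(F)(F)Oc1cc[c:5]([C:6](=[O:7])[N-:9][Cl:1])cc1`, the ring carbon C5 is joined to the carbonyl carbon C6, and C6 also carries O7 and N9. N9 bears the formal negative charge and the chlorine Cl1. Opposite C5 on the ring stands a trifluoromethoxy group.

Which bonds must change? The drawn reaction is `FC(F)(F)Oc1cc[c:5]([C:6](=[O:7])[N-:9][Cl:1])cc1>>FC(F)(F)Oc1cc[c:5]([N:9]=[C:6]=[O:7])cc1.[Cl-:1]`. C5-N9 forms. C5-C6 breaks, and so does N9-Cl1. C6-N9 rises to a double bond, and Cl1 leaves as chloride. In `[O:7]=[C:6]=[N:9][c:5]1ccc(OC(F)(F)F)cc1`, N9 stands between C5 and C6, and C6 is doubly bonded to both N9 and O7.

As drawn, from left to right, this step is a Hofmann rearrangement of an N-haloamide anion to an isocyanate and a halide ion.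

How hard should this be? The forecaster pictured one concerted motion in which chloride leaves as C5 slides across from C6 to N9. It reasoned that the negative charge on N9 would weaken the nitrogen-chlorine bond. The forecaster thought that the ring would migrate readily because its pi system could bridge the two centres. The para group was expected to make the ring a slightly poorer migrating group than unsubstituted phenyl, so the barrier should be a bit higher than for the parent. The forecaster judged that the step would be feasible at ordinary temperatures.

And the overall energy? The forecaster expected the step to run downhill because a weak nitrogen-chlorine bond would give way to the strong cumulated bonds of the isocyanate. It reasoned that the charge would end up on chloride and that water should solvate that ion very well.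

How high is the barrier, then? A height needs a convention: what follows is electronic energy at ωB97M-V/def2-TZVP on geometries from B3LYP-D3(BJ)/ma-def2-SVP (with p functions on hydrogen) in a conductor-like polarizable continuum model of water wherever nothing else is named, with each barrier counted from the reactant at its lowest located minimum; the geometries were optimised in that medium too. The calculation arrives at a barrier in electronic energy above the reactant at its lowest located minimum at ωB97M-V/def2-TZVP//B3LYP-D3(BJ)/ma-def2-SVP (with p functions on hydrogen) in a conductor-like polarizable continuum model of water that comes to 23.4 kcal/mol. The blind forecast of 22.0 kcal/mol for the barrier in electronic energy above the reactant at its lowest located minimum at ωB97M-V/def2-TZVP//B3LYP-D3(BJ)/ma-def2-SVP (with p functions on hydrogen) in a conductor-like polarizable continuum model of water was 1.4 kcal/mol too low, which counts as a hit.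

From where else can the count begin? The path has a reactant end of its own, a second starting point. That count yields a barrier in electronic energy above the minimum at the reactant end of the path at ωB97M-V/def2-TZVP//B3LYP-D3(BJ)/ma-def2-SVP (with p functions on hydrogen) in a conductor-like polarizable continuum model of water that comes to 23.4 kcal/mol.

What happens when the geometries stay and the level changes? With the saddle point and the minima on both sides kept as optimised at B3LYP-D3(BJ)/ma-def2-SVP (with p functions on hydrogen), the barrier in electronic energy above the reactant at its lowest located minimum in a conductor-like polarizable continuum model of water comes to 15.5 kcal/mol at B3LYP-D3(BJ)/ma-def2-SVP (with p functions on hydrogen), 23.8 kcal/mol at M06-2X/def2-TZVP, 20.6 kcal/mol at PBE0-D3(BJ)/def2-TZVP and 23.4 kcal/mol at ωB97M-V/def2-TZVP.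

Where does the step lead? The path closes with a -37.3 kcal/mol reaction energy in electronic energy between the minima at the two ends of the path at ωB97M-V/def2-TZVP//B3LYP-D3(BJ)/ma-def2-SVP (with p functions on hydrogen) in a conductor-like polarizable continuum model of water. The same path also carries a -45.6 kcal/mol reaction energy in electronic energy between the minima at the two ends of the path at B3LYP-D3(BJ)/ma-def2-SVP (with p functions on hydrogen) in a conductor-like polarizable continuum model of water. The whole step comes to a -34.4 kcal/mol reaction energy in electronic energy between the separate, relaxed molecules of the two sides at ωB97M-V/def2-TZVP//B3LYP-D3(BJ)/ma-def2-SVP (with p functions on hydrogen) in a conductor-like polarizable continuum model of water. The blind forecast of -29.0 kcal/mol for the reaction energy in electronic energy between the separate, relaxed molecules of the two sides at ωB97M-V/def2-TZVP//B3LYP-D3(BJ)/ma-def2-SVP (with p functions on hydrogen) in a conductor-like polarizable continuum model of water was 5.4 kcal/mol too high.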